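With `C=C/[CH:2]=[C:9](C(C)=O)\[CH:3]=[CH:1]/[CH3:6]>>C=C[CH2:2]/[C:9](C(C)=O)=[CH:3]\[CH:1]=[CH2:6]` in front of it, the forecaster thought that H6 on the methyl carbon C6 should sit close in space to C2. As drawn, from left to right, this step is a [1,5]-sigmatropic hydrogen shift.

The drawing can be read like any bench scheme. The reacting chain runs C2, C9, C3, C1, C6, with the vinyl group on C2 and the ketone group on C9. H6-C6 breaks and H6-C2 forms. Along the chain, C6-C1 rises to a double bond and C3-C9 rises to a double bond, while C1-C3 drops to a single bond and C9-C2 drops to a single bond. On the right-hand side, C2 is a saturated carbon that carries the former H6 and the vinyl group, and C6 is a terminal methylene carbon.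

The forecaster reasoned that the ketone group would stay conjugated with a diene on both sides and would do little to the energy. It reasoned that the vinyl group would lose its conjugation in the product. It also thought that the new terminal alkene would be slightly less substituted. The forecaster concluded that the product should lie close to the reactant in energy, and that it should lie a little above it. The forecaster inferred that the transition state should be central. It expected H6 to be shared nearly equally between C6 and C2, perhaps a shade closer to C6. On the height of the climb, the forecaster argued that H6 would have to bridge two carbons across a ring-like arrangement. It reasoned that the diene would have to take up a planar s-cis shape, and that this would carry a cost. Both demands should appear in the height of the barrier.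

Now for the computed path. Unless something else is named, barriers are counted from the reactant at its lowest located minimum and given in free energy (low modes after Grimme, 1 atm), in the gas phase, at PBE0-D3(BJ)/def2-TZVP//B3LYP-D3(BJ)/def2-SVP. The optimised saddle point has a single imaginary frequency of 1554i cm-1, and the path has a single stage. The shift of H6 comes at a 34.2 kcal/mol barrier in free energy (low modes after Grimme, 1 atm) above the reactant at its lowest located minimum at PBE0-D3(BJ)/def2-TZVP//B3LYP-D3(BJ)/def2-SVP in the gas phase. The blind forecast of 36.0 kcal/mol for the barrier in free energy (low modes after Grimme, 1 atm) above the reactant at its lowest located minimum at PBE0-D3(BJ)/def2-TZVP//B3LYP-D3(BJ)/def2-SVP in the gas phase lies 1.8 kcal/mol over the calculated value and counts as a hit. The step as a whole carries a 3.4 kcal/mol reaction energy in free energy (low modes after Grimme, 1 atm) between the reactant and the product, each at its lowest located minimum at PBE0-D3(BJ)/def2-TZVP//B3LYP-D3(BJ)/def2-SVP in the gas phase.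

Next come the two distances that a chemist would want to see for the moving hydrogen. The calculation starts from H6-C6 at 1.10 Å at the reactant end of the path and arrives at H6-C6 at 1.42 Å at the transition state. The forecast of 1.40 Å for H6-C6 is 0.02 Å shorter than the calculated value and counts as a hit. On the receiving carbon, the path ends with H6-C2 at 1.10 Å at the product end of the path, and the saddle point has H6-C2 at 1.45 Å at the transition state. The forecast of 1.42 Å for H6-C2 is 0.03 Å shorter than the calculated value and counts as a hit.

Charges are IAO charges and bond orders are Wiberg bond orders in the IAO basis, at B3LYP-D3(BJ)/def2-SVP. The carbon that gives up the hydrogen shows a charge of -0.39 e on C6 at the reactant end of the path and a charge of -0.32 e on C6 at the transition state. The receiving carbon shows a charge of -0.10 e on C2 at the reactant end of the path and a charge of -0.19 e on C2 at the transition state. The moving atom itself shows a charge of 0.14 e on H6 at the reactant end of the path and a charge of 0.14 e on H6 at the transition state.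

The carbon chain at the saddle point comes next, bond by bond. The two bonds heading for double-bond status appear as C6-C1 with a bond order of 1.40 and C3-C9 with a bond order of 1.44. The two heading the other way appear as C1-C3 with a bond order of 1.42 and C9-C2 with a bond order of 1.25. For the hydrogen, the same structure has H6-C2 with a bond order of 0.44 and H6-C6 with a bond order of 0.47. H6-C2 has made 47% of its change in bond order, and H6-C6 has made 52% of its change in bond order. The two forming and breaking bonds have made 49% of their change in bond order on average. The blind forecast that the transition state would be central holds: the transition state is central.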